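`C[C:3](C)=[CH:5]Br.Fc1ccc([C:6](=[O:2])[O:9][OH:7])cc1>>C[C:3]1(C)[C@@H:5](Br)[O:7]1.Fc1ccc([C:6]([OH:2])=[O:9])cc1`

`C[C:3](C)=[CH:5]F.Fc1ccc([C:6](=[O:2])[O:9][OH:7])cc1>>C[C:3]1(C)[C@H:5](F)[O:7]1.Fc1ccc([C:6]([OH:2])=[O:9])cc1`

Taken from left to right as drawn, the one reaction is an epoxidation of an alkene by a peracid (the Prilezhaev reaction) and so is the other.

The same peracid, with a fluorine on its benzene ring, stands on the left-hand side of the bromo member and of the fluoro member, and the same carboxylic acid stands on the right-hand side of each. The other molecule on the left is in each case an alkene with the double bond C3-C5: C3 carries two methyl groups, and C5 carries one hydrogen and a halogen. The other molecule on the right is an epoxide, a three-membered ring of C3, C5 and O7.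

The right-hand side of each reaction has three bonds that its left-hand side lacks: C3-O7 and C5-O7, which close the ring, and H7-O2, which gives the acid its hydroxyl group. Two bonds of the left-hand side are gone, O7-H7 and O7-O9. O7, bonded to O9 and H7 on the left, is bonded to C3 and C5 on the right. C3-C5 drops to a single bond. In the peracid's carbonyl group, C6-O2 drops to a single bond, and O9-C6 rises to a double bond.

The one group that is changed is the halogen on C5: bromine in the bromo member, fluorine in the fluoro member. On the left-hand side it is bonded to an alkene carbon, and on the right-hand side to a ring carbon of the epoxide. On both sides it sits directly on C5, an atom whose bonds change, and next to C3 and, on the right, O7, whose bonds change as well.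

Two reaction energies within 1.0 kcal/mol of each other are too close to call; otherwise the more negative one is named as the lower; structures are not part of the comparison: reactants and products are those optimised at B3LYP-D3(BJ)/def2-SVP for both levels; for both members the reaction energy is taken between the separate, relaxed molecules of the two sides, right-hand side less left-hand side; neither the kind of energy nor the medium changes: each number is an electronic reaction energy in the gas phase.

Taken at B3LYP/def2-SVP, the reaction energy is -51.2 kcal/mol in the bromo member's case and -56.3 kcal/mol in the fluoro member's; the difference comes to 5.1 kcal/mol, and the lower value belongs to the fluoro member.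

At B3LYP-D3(BJ)/def2-SVP the bromo member shows a reaction energy of -51.2 kcal/mol, the fluoro member one of -56.3 kcal/mol, so that the fluoro member lies 5.1 kcal/mol lower.

Subtracting the bromo member's reaction energy from the fluoro member's gives the energy of a formal exchange: the fluoro member's reaction forwards, the bromo member's backwards.

The shifts from B3LYP/def2-SVP to B3LYP-D3(BJ)/def2-SVP are 0.0 kcal/mol (the bromo member) and 0.0 kcal/mol (the fluoro member): the difference stays at -5.1 kcal/mol, the same to the tenth.

For this class the count runs over 570 pairs, which draw on 412 reactions: signs aside, the median is 0.1 kcal/mol for a reaction energy's shift and 0.1 kcal/mol for a difference's change, and 0.2 kcal/mol bounds the change in eight pairs out of ten; a lower member can be named at B3LYP/def2-SVP in 315 pairs: at B3LYP-D3(BJ)/def2-SVP the same member is lower in 309, the other in none, and the call is too close in 6; that count includes this pair.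

In the case of one more pair from this class, no correction is applied: the difference at B3LYP/def2-SVP is taken over at B3LYP-D3(BJ)/def2-SVP, and eight times out of ten that misses by 0.2 kcal/mol or less; of the 315 ranked pairs the ranking survives in 309; in this class one reaction energy alone shifts no more than a difference changes: 0.1 kcal/mol against 0.1 kcal/mol in the median; the counts compare one setting with the other and give no verdict on either level.

The rule holds exactly here: the difference is the same to the tenth at both settings; the ranking is the same both times: the fluoro member lies lower at B3LYP/def2-SVP and at B3LYP-D3(BJ)/def2-SVP.

How often such an estimate holds was counted on some computed cases of the class; for further cases it may hold less often.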